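`CC(C)c1cc[n:9][c:4]([N:7]=[N+:8]=[N-:2])c1`

The azido group sits on C4 of the pyridine ring in `CC(C)c1cc[n:9][c:4]([N:7]=[N+:8]=[N-:2])c1` and is attached through N7; its chain of three nitrogen atoms runs from N7 through N8 to the terminal atom N2. As drawn, N8 carries a formal positive charge and N2 a formal negative charge. C4 is bonded directly to the ring nitrogen N9, which bears no substituent. On its other side, C4 is bonded to a ring carbon that carries a hydrogen atom. The next ring carbon along carries the isopropyl group and stands across the ring from N9. This group is attached to none of the atoms labelled in the reaction, and one ring carbon lies between its point of attachment and C4.

The reaction is an isomerisation within one molecule: the end of the azido chain meets the ring nitrogen. The new bond N9-N2 forms, and C4-N7 gains double-bond character in the same step. Every connection between atoms in the reactant is still present in the product, `CC(C)c1cc[n:9]2[c:4](c1)[n:7][n:8][n:2]2`, and the formal charges of the azido chain are gone.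

The product contains two fused rings: the original six-membered ring and a new five-membered ring made of four nitrogen atoms and one carbon atom. The new ring runs through N9, N2, N8, N7 and C4, and N9 and C4 are the atoms that the two rings share. N9 is now bonded to three atoms, N2 among them. The isopropyl group remains on its original carbon in the six-membered ring, at the same position relative to N9 and C4.

As drawn, this reaction is an azide-tetrazole ring closure; a card of that class is counted over 57 such reactions that we have computed ourselves, each with a path that joins its two ends; all of them start from a 2-azidopyridine with a group at position 4. Energies are electronic energies at ωB97M-V/def2-TZVP//B3LYP-D3(BJ)/def2-SVP in the gas phase; a barrier counts from the minimum at the reactant end of the path. From 19.7 kcal/mol to 20.4 kcal/mol run the middle eight tenths of the card's barriers; the median of all is 20.1 kcal/mol. With each member left out in turn, the median of the others misses its barrier by 0.2 kcal/mol on the mean and comes within two kcal/mol for 100% of them. The card's estimate for this reaction, made without it, comes to 20.1 kcal/mol. Calculated, the barrier is 19.8 kcal/mol. Against the card's middle eight tenths this barrier lies at the span's lower edge. The estimate is 0.3 kcal/mol too high; this miss is about as large as the card's mean error, 0.2 kcal/mol. At the saddle point, for N9-N2 the card's middle eight tenths run from 1.97 Å to 1.99 Å, the card's estimate is 1.98 Å, the calculated length 1.99 Å. By how far its bonds have changed, this is an early transition state.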